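`[CoH:3]<-1(<-[C-]#[O+])(<-[P:2](c2ccccc2)(C)C)(<-[C-]#[O+])<-[CH2:4]=[CH:5]1C[C@@H]1[C@H]2[C@@H](OC1=O)CCN2C(=O)OCC`

Next to Co3 we see the hydride H3 and the alkene C4-C5, held side-on, and the whole step reads `[CoH:3]<-1(<-[C-]#[O+])(<-[P:2](c2ccccc2)(C)C)(<-[C-]#[O+])<-[CH2:4]=[CH:5]1C[C@@H]1[C@H]2[C@@H](OC1=O)CCN2C(=O)OCC>>[Co:3](<-[C-]#[O+])(<-[C-]#[O+])([CH2:4][CH2:5]C[C@@H]1[C@H]2[C@H](CCN2C(OCC)=O)OC1=O)<-[P:2](C)(C)c1ccccc1`. The ligands on Co3 at the start include dimethylphenylphosphine and two carbon monoxide ligands. From C5 a methylene link runs to a lactone fused to a pyrrolidine, and the pyrrolidine nitrogen carries an ethyl carbamate. We read the change at the metal end of the molecule and leave that ring system aside. The step is a hydride shift from cobalt to the inner carbon of a bound alkene. On the board we mark H3 as the atom that travels, with C5 as its destination. C5-H3 forms while Co3-H3 and Co3-C5 turn into an agostic contact.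

The drawing leaves us several questions. How does the alkene sit against the hydride at the start? At the start the alkene is already lined up with the bond from Co3 to H3. Where does the phosphine stand on Co3? At the start P2 stands beside H3 on Co3, and at the end it still stands beside H3. What becomes of H3 and C5 at the end? The drawing omits it, but at the end H3 and C5 are still held by Co3, an agostic contact. Which spin do we assign to the complex? The complex was computed as a singlet at all three points. Do we rearrange the ligands? Forms with the ligands rearranged were not computed. Do we test a different part of the molecule? No other reactive group of the molecule was tried. The neural network potential OrbMol v2 gave both geometries and energies; OrbMol v2 was fitted to ωB97M-V/def2-TZVPD, and a small network trained at that level on similar steps corrected energies and geometries alike.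

Now we write the shape at the three points, beginning with the bond that H3 is making. C5-H3 is 1.61 Å in the transition structure and 1.17 Å at the end. We set beside it the bond that H3 is leaving. Co3-H3 goes from 1.48 Å at the start to 1.50 Å at the saddle and to 1.73 Å at the end. Co3-C5 reads 2.14 Å in the transition structure, against 2.23 Å at the start and 2.21 Å at the end. Next we turn to the terminal carbon and the link it shares with C5. At the transition state Co3-C4 is 2.08 Å, at the end 1.96 Å. At the start C5-C4 is 1.36 Å, at the saddle point 1.40 Å, at the end 1.50 Å. The phosphine gets its own entry on the board. At the start Co3-P2 is 2.18 Å, at the saddle point 2.20 Å, at the end 2.24 Å. We finish the geometry with the two angles around the moving hydrogen. The angle C4-Co3-H3 is 87° in the transition structure, and the angle Co3-H3-C5 is 87° at the transition state.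

We close with the energies. Gas-phase electronic energy is meant, measured from the starting minimum. The step takes a climb of 3.3 kcal/mol to the saddle point. A single starting conformer underlies the barrier. Counted from the start, the final form is 2.2 kcal/mol lower. The electronic energies hold no zero-point energy, and a hydrogen moves in this step. The drawing fixed which carbon ends on cobalt, and the calculation did not choose it.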